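`CC[N+:8](=[CH2:1])[CH-:9][C:6]1=[C:10]([CH3:5])CCC1`

The carbons of the bonds to be made and broken, H5-C1 and H5-C5, carry their labels in `CC[N+:8](=[CH2:1])[CH-:9][C:6]1=[C:10]([CH3:5])CCC1>>CC[N:8]([CH3:1])/[CH:9]=[C:6]1/CCC[C:10]1=[CH2:5]`. As drawn, from left to right, this step is a [1,6] shift of hydrogen from a methyl group, cis to the dipole on the far carbon of the vinyl group, to the methylene end of a vinyl azomethine ylide, giving an N-methyl-1-aminodiene. The left side is a neutral molecule with two formal charges, positive on N8 and negative on C9. N8 holds an ethyl group, a double bond to C1 and a single bond to C9. C1 is a methylene carbon with two hydrogens. C9 bears one hydrogen and joins C6, a member of a five-membered carbocycle in which C6 and C10 share the double bond. C10 carries the methyl group with carbon C5, and H5 is one of that group's three hydrogens. H5 passes from C5 to C1: H5-C1 is the new bond, which makes C1 a methyl carbon on nitrogen, and H5-C5 is gone, which leaves C5 a methylene carbon with two hydrogens. C5-C10 rises to a double bond, exocyclic to the ring. C10-C6 drops to a single bond, and C6-C9 rises to a double bond. N8-C1 drops to a single bond. The right side carries no formal charge: N8 has three single bonds and stands on C9, the end of a diene running through C6 and C10 to C5. Each reaction energy is taken between the reactant and the product, each at its lowest located minimum; the comparison is of electronic energies in the gas phase; the geometries come from B3LYP-D3(BJ)/def2-SVP and stay the same at both levels. This step's reaction energy is -21.3 kcal/mol at M06-2X/def2-TZVP and -23.4 kcal/mol at ωB97M-V/def2-TZVP, a shift of -2.1 kcal/mol. For this class (127 counted steps), the shift has a median of -1.7 kcal/mol, eight of ten from -2.6 kcal/mol to -1.0 kcal/mol; this step, one of those counted, lies inside that span. For a further step in this class, take 1.7 kcal/mol off its reaction energy at M06-2X/def2-TZVP to estimate the one at ωB97M-V/def2-TZVP, usually to within 0.9 kcal/mol, as far as that span reaches from the median; the margin tells how well the one level can stand in for the other in this class, not how accurate either is; a margin of more than half the median (0.9 kcal/mol on 1.7 kcal/mol) leaves the sign of the shift settled in eight cases of ten and its size open between -2.6 kcal/mol and -1.0 kcal/mol: what carries over is which way, not how far. Applied to this step, the rule turns -21.3 kcal/mol into -23.0 kcal/mol (less 1.7 kcal/mol); at ωB97M-V/def2-TZVP the calculation gives -23.4 kcal/mol; the difference, 0.4 kcal/mol, is inside the margin; without the median shift the two values lie 2.1 kcal/mol apart.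

How often such an estimate holds was counted on some computed cases of the class; for further cases it may hold less often.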